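I have an azimine and an alkyne drawn here: how far does the barrier of this step depend on the way it is calculated, and what should I allow for on the next step of this kind?

Begin with the groups on the reacting atoms, as drawn in `[NH:7]=[NH+:9][NH-:4].C[C:1]#[CH:6]>>C[C:1]1=[CH:6][NH:7][NH:9][NH:4]1`. The step drawn here, read from left to right, is a 1,3-dipolar cycloaddition of an azimine to an alkyne.

The azimine is a chain of three nitrogens, and each of them carries one hydrogen and nothing else beyond the chain. N7 stands at one end, joined to N9 by a double bond. N9 is the middle atom and bears the formal positive charge. N4 stands at the other end, joined to N9 by a single bond, and bears the formal negative charge. The molecule is neutral overall, with its two charges on neighbouring atoms.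

The alkyne has three carbons. C1 and C6 are the two ends of its triple bond. C1 carries a methyl group, and C6 carries one hydrogen. C1 is thus the substituted end of the triple bond.

Now read across the arrow. The two end nitrogens are the atoms that meet the alkyne: N7 goes to C6, and N4 goes to C1. Two bonds form, N7-C6 and N4-C1. N7-N9 drops to a single bond. C6-C1 goes from a triple bond to a double bond. Every atom joined in the reactants stays joined to the same neighbours.

The product is a neutral ring of five atoms, with three nitrogens in a row and the two alkyne carbons. The formal charges are gone, each nitrogen still bears its hydrogen, and C1 keeps its methyl group.

Barriers from the separated molecules, in electronic energy, in the gas phase, on geometries optimised at B3LYP-D3(BJ)/def2-SVP. -0.5 kcal/mol: by so much this step's barrier moves from M06-2X/def2-TZVP, 17.1 kcal/mol, to ωB97M-V/def2-TZVP, 16.6 kcal/mol. In its class, 255 steps computed alike, the same change comes to -0.9 kcal/mol in the median and to between -1.7 kcal/mol and -0.2 kcal/mol in eight of ten: this step lies inside that span. A next step of this class computed alike: its barrier at M06-2X/def2-TZVP plus the class's median, give or take 0.8 kcal/mol, is what to expect at ωB97M-V/def2-TZVP: it held in eight of ten or more of these steps. Held against this step: the sum, 16.2 kcal/mol, lies 0.4 kcal/mol from the barrier at ωB97M-V/def2-TZVP, 16.6 kcal/mol: inside the allowance.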